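Look at the two molecules as drawn before you think of any energy. The first is `N#C[C:6]1=[CH:1]CC[CH:9]=[CH:5]1`, a six-membered ring with two double bonds, C6-C1 and C9-C5, joined through the single bond C6-C5. What sits on these four carbons? A cyano group stands on C6, one of the two inner atoms; C1, C5 and C9 each carry a hydrogen, and C1 and C9 are tied to each other by a chain of two methylene groups. The second molecule is `[CH2:3]=[O:2]`, a methylene carbon C3 doubly bonded to the oxygen O2, with nothing else on it.

Now read the product, `N#C[C:6]1=[CH:5][C@H:9]2CC[C@@H:1]1[CH2:3][O:2]2`. Which bonds are new? C1-C3 forms and C9-O2 forms. Inside the old ring, C1-C6 drops to a single bond and C5-C9 drops to a single bond, while C6-C5 rises to a double bond. C3-O2 drops to a single bond. The cyano group still stands on C6, now an atom of the one remaining carbon-carbon double bond, and the product is bicyclic, with C1 and C9 as bridgeheads.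

How high is the barrier of this step, and how much of the answer hangs on the level you ask? The saddle point and the minima on both sides were optimised at B3LYP-D3(BJ)/def2-SVP; every other level is a single point on those structures. A convention comes before any energy: unless something else is named, an energy here is an electronic energy at B3LYP-D3(BJ)/def2-SVP in the gas phase, and a barrier is counted from the separated molecules.

Take the shifts one level at a time, beginning with the levels closest in name to the geometry's own. Set against B3LYP-D3(BJ)/def2-SVP, B3LYP-D3(BJ)/6-31G(d)//B3LYP-D3(BJ)/def2-SVP moves the barrier, counted from the separated molecules, by 0.7 kcal/mol, which counts as about the same, both in electronic energy in the gas phase. Set against B3LYP-D3(BJ)/def2-SVP, B3LYP/6-31G(d)//B3LYP-D3(BJ)/def2-SVP raises the barrier, counted from the separated molecules, by 5.7 kcal/mol, both in electronic energy in the gas phase. What of the next family of names? Set against B3LYP-D3(BJ)/def2-SVP, M06-2X/6-31G(d)//B3LYP-D3(BJ)/def2-SVP raises the barrier, counted from the separated molecules, by 2.6 kcal/mol, both in electronic energy in the gas phase. Two levels remain, which share everything in their names but the basis set. Set against B3LYP-D3(BJ)/def2-SVP, ωB97X-D/def2-SVP//B3LYP-D3(BJ)/def2-SVP raises the barrier, counted from the separated molecules, by 4.5 kcal/mol, both in electronic energy in the gas phase. Set against B3LYP-D3(BJ)/def2-SVP, ωB97X-D/def2-TZVP//B3LYP-D3(BJ)/def2-SVP raises the barrier, counted from the separated molecules, by 7.4 kcal/mol, both in electronic energy in the gas phase.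

And the barriers themselves? Start from the geometry's own level, where the calculation finds a 15.7 kcal/mol barrier in electronic energy above the separated molecules at B3LYP-D3(BJ)/def2-SVP in the gas phase. Next in the same order you get a 15.0 kcal/mol barrier in electronic energy above the separated molecules at B3LYP-D3(BJ)/6-31G(d)//B3LYP-D3(BJ)/def2-SVP in the gas phase. Then comes a 21.3 kcal/mol barrier in electronic energy above the separated molecules at B3LYP/6-31G(d)//B3LYP-D3(BJ)/def2-SVP in the gas phase. The fourth entry is an 18.3 kcal/mol barrier in electronic energy above the separated molecules at M06-2X/6-31G(d)//B3LYP-D3(BJ)/def2-SVP in the gas phase. The fifth entry is a 20.2 kcal/mol barrier in electronic energy above the separated molecules at ωB97X-D/def2-SVP//B3LYP-D3(BJ)/def2-SVP in the gas phase. The series closes with a 23.0 kcal/mol barrier in electronic energy above the separated molecules at ωB97X-D/def2-TZVP//B3LYP-D3(BJ)/def2-SVP in the gas phase.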